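Frontier orbital energies open the reading of the step `Cl[Si:2]Cl.Fc1cc(F)cc([SiH3:3])c1>>Fc1cc(F)cc([SiH2:3][SiH:2](Cl)Cl)c1`, in which partner A is `Cl[Si:2]Cl`, which bears Si2, and partner B is `Fc1cc(F)cc([SiH3:3])c1`, which bears Si3 and H3. As drawn, from left to right, this step is an insertion of a silylene into the Si-H bond of a hydrosilane. For the first molecule the calculation finds the HOMO of partner A at -7.4 eV at B3LYP-D3(BJ)/def2-SVP and the LUMO of partner A at -3.0 eV at B3LYP-D3(BJ)/def2-SVP. Partner B has the HOMO of partner B at -7.1 eV at B3LYP-D3(BJ)/def2-SVP and the LUMO of partner B at -1.2 eV at B3LYP-D3(BJ)/def2-SVP. Two pairings of a filled orbital with an empty one are open across the pair of molecules. The gap from the HOMO of partner B to the LUMO of partner A at B3LYP-D3(BJ)/def2-SVP, 4.2 eV, is smaller than the gap from the HOMO of partner A to the LUMO of partner B at B3LYP-D3(BJ)/def2-SVP, 6.3 eV. Which partner gives electrons once the two meet? That question stays open until the saddle point.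

The drawn structures fix what has to change. Si2 carries two chlorine atoms. Si3 carries a benzene ring with two fluorine atoms and three hydrogen atoms, among them H3. Two bonds form, Si2-Si3 and Si2-H3, and one breaks, Si3-H3, so the hydrogen passes from one silicon atom to the other. How long are these three bonds at the saddle point, and how far has the step come there?

The optimised structure has lengths of 2.41 Å for Si2-Si3 and 1.72 Å for Si2-H3 and 1.73 Å for Si3-H3 at the transition state. The ends of the path serve as yardsticks, with Si3-H3 at 1.52 Å at the reactant end of the path, Si2-Si3 at 2.34 Å at the product end of the path and Si2-H3 at 1.49 Å. For the measure of progress and of electron flow, by bond order is meant the Wiberg bond order in the IAO basis, by charge the IAO charge, at B3LYP-D3(BJ)/def2-SVP. On average the three forming and breaking bonds stand at 61% of their change in bond order at the transition state, and the transition state is late. Along the path the bonds change in one stage. The flow of electrons can now be read as well: partner B has given up 0.08 e of charge at the transition state, and partner A has taken up 0.08 e of charge at the transition state.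

How high is the pass, and what does it cost to bend each molecule into shape? Unless something else is named, an energy here is an electronic energy at ωB97M-V/def2-TZVP on geometries from B3LYP-D3(BJ)/def2-SVP in the gas phase and a barrier is counted from the complex of the two partners. The climb comes out as a barrier of 20.6 kcal/mol in electronic energy above the complex of the two partners at ωB97M-V/def2-TZVP//B3LYP-D3(BJ)/def2-SVP in the gas phase. The cost of bending enters through a separate count, in which the 0.8 kcal/mol of electronic energy to distort partner A, the 25.8 kcal/mol of electronic energy to distort partner B and the electronic interaction energy of -10.4 kcal/mol between them add up to the barrier of 16.2 kcal/mol in electronic energy above the separated molecules at B3LYP-D3(BJ)/def2-SVP in the gas phase. Where does the step end? The calculation arrives at a reaction energy that comes to -27.6 kcal/mol in electronic energy between the minima at the two ends of the path at ωB97M-V/def2-TZVP//B3LYP-D3(BJ)/def2-SVP in the gas phase.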